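`C/[C:8]([CH3:3])=[C:7](\c1c(F)c(F)c(F)c(F)c1F)[CH:1]=[O:2]`

How high is the barrier of this step, when I keep seeing several different numbers quoted for one and the same saddle point?

Start with what the drawing tells you. C7 carries the pentafluorophenyl group and the aldehyde carbon C1, whose oxygen is O2. Across the double bond, C8 carries two methyl groups, and one of them is C3 with its hydrogen H3. Here is the reaction: `C/[C:8]([CH3:3])=[C:7](\c1c(F)c(F)c(F)c(F)c1F)[CH:1]=[O:2]>>C[C:8](=[CH2:3])/[C:7](c1c(F)c(F)c(F)c(F)c1F)=[CH:1]\[OH:2]`. Reading it through, the H3-C3 bond breaks and the H3-O2 bond forms. C3-C8 rises to a double bond, and C7-C1 rises to a double bond. C8-C7 drops to a single bond, and C1-O2 drops to a single bond. The step drawn here, read from left to right, is a [1,5] sigmatropic shift of hydrogen from a methyl group, cis to the carbonyl group, to the oxygen of an enone or enal, giving a dienol.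

What might one guess from the structures alone? The forecaster expected the dienol to lie above the aldehyde, since a carbonyl double bond would be traded for a carbon-carbon double bond and an oxygen-hydrogen single bond. It thought that the tightly packed reactant would temper that cost a little. The forecaster judged that the methyl carbon-hydrogen bond would have to be largely broken at the saddle point. It reasoned that the uphill character of the step would raise the barrier somewhat. It expected the tightly packed reactant to nudge the barrier back down.

Now we can ask for numbers, and first we fix what is being counted. The level is ωB97M-V/def2-TZVP//B3LYP-D3(BJ)/def2-SVP in the gas phase, the energies are given in electronic energy and a barrier is counted from the reactant at its lowest located minimum, unless something else is named. On that footing the calculation finds a 29.2 kcal/mol barrier at ωB97M-V/def2-TZVP//B3LYP-D3(BJ)/def2-SVP in the gas phase, in electronic energy, above the reactant at its lowest located minimum. As to the height of the climb, the blind forecast of 34.0 kcal/mol for the barrier in electronic energy above the reactant at its lowest located minimum at ωB97M-V/def2-TZVP//B3LYP-D3(BJ)/def2-SVP in the gas phase proved 4.8 kcal/mol too high.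

Each kind of energy counts something different, and we go through them in turn, starting from this bare electronic energy. Zero-point energy is the vibrational energy that every molecule keeps even at absolute zero. With that term the climb comes out as a 26.7 kcal/mol barrier at ωB97M-V/def2-TZVP//B3LYP-D3(BJ)/def2-SVP in the gas phase, in electronic energy with zero-point energy, above the reactant at its lowest located minimum. Enthalpy brings us to a 26.0 kcal/mol barrier at ωB97M-V/def2-TZVP//B3LYP-D3(BJ)/def2-SVP in the gas phase, in enthalpy, above the reactant at its lowest located minimum. Free energy in the harmonic treatment stands at a 27.6 kcal/mol barrier at ωB97M-V/def2-TZVP//B3LYP-D3(BJ)/def2-SVP in the gas phase, in free energy (harmonic, 1 atm), above the reactant at its lowest located minimum. Treating the low modes after Grimme leads to a 27.4 kcal/mol barrier at ωB97M-V/def2-TZVP//B3LYP-D3(BJ)/def2-SVP in the gas phase, in free energy (low modes after Grimme, 1 atm), above the reactant at its lowest located minimum. For the other standard state, the harmonic treatment has a 27.6 kcal/mol barrier at ωB97M-V/def2-TZVP//B3LYP-D3(BJ)/def2-SVP in the gas phase, in free energy (harmonic, 1 M), above the reactant at its lowest located minimum, and the low-mode treatment has a 27.4 kcal/mol barrier at ωB97M-V/def2-TZVP//B3LYP-D3(BJ)/def2-SVP in the gas phase, in free energy (low modes after Grimme, 1 M), above the reactant at its lowest located minimum.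

Last, look at where the step leads: the dienol `C=C(C)/C(=C\O)c1c(F)c(F)c(F)c(F)c1F`. The step ends with a reaction energy of 8.6 kcal/mol at ωB97M-V/def2-TZVP//B3LYP-D3(BJ)/def2-SVP in the gas phase, in electronic energy, between the minima at the two ends of the path. It also carries a reaction energy of 9.5 kcal/mol at B3LYP-D3(BJ)/def2-SVP in the gas phase, in electronic energy, between the minima at the two ends of the path. It likewise carries a reaction energy of 8.6 kcal/mol at ωB97M-V/def2-TZVP//B3LYP-D3(BJ)/def2-SVP in the gas phase, in electronic energy, between the reactant and the product, each at its lowest located minimum. The blind forecast of 9.0 kcal/mol for the reaction energy in electronic energy between the reactant and the product, each at its lowest located minimum at ωB97M-V/def2-TZVP//B3LYP-D3(BJ)/def2-SVP in the gas phase proved 0.4 kcal/mol too high, which counts as a hit.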